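`C[N+:1](=[CH2:5])[N-:4]C(=O)C(F)(F)F.C/[CH:9]=[CH:3]/CO`

Two bonds have to be made, C5-C9 and N4-C3, and only the drawing can say so: `C[N+:1](=[CH2:5])[N-:4]C(=O)C(F)(F)F.C/[CH:9]=[CH:3]/CO>>C[N:1]1[CH2:5][C@@H:9](C)[C@H:3](CO)[N:4]1C(=O)C(F)(F)F`. Take nothing from it beyond what it shows. On the left, N1 carries the positive charge, a methyl group and a double bond to C5, while its neighbour N4 carries the negative charge and the trifluoroacetyl group. In the alkene, C9 bears a methyl group and C3 the hydroxymethyl group, and the double bond joins the two. On the right, C5-N1 drops to a single bond, and C9-C3 drops to a single bond as well. The drawn product holds a five-membered ring with two neighbouring nitrogens.

The step drawn here, read from left to right, is a 1,3-dipolar cycloaddition of an azomethine imine to an alkene.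

The path followed here is the endo one, with the methyl group on C9 as the reference. The drawing says nothing on how high the path climbs, where its transition state lies, or which of the two new bonds moves when; those stay open. One convention comes in here: unless the sentence names something else, read every energy as electronic energy at B3LYP-D3(BJ)/def2-SVP in the gas phase and every barrier as measured from the complex of the two partners. And one term: by bond order is meant the Wiberg bond order in the IAO basis.

How far apart do C5 and C9 stand on the climb, and how far N4 and C3? 24% into the stretch of the path in which the bonds change, the electronic energy at B3LYP-D3(BJ)/def2-SVP in the gas phase stands at 9.5 kcal/mol above the complex of the two partners; C5-C9 is 2.29 Å long (bond order 0.23), N4-C3 is 2.51 Å long (0.13).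

Where, then, does the transition state lie? The transition state comes at 37% of the stretch of the path in which the bonds change. How high is it? The calculation gives an 11.3 kcal/mol barrier above the complex of the two partners, in electronic energy at B3LYP-D3(BJ)/def2-SVP in the gas phase. Beside it stands a 14.7 kcal/mol barrier above the complex of the two partners, in electronic energy at ωB97M-V/def2-TZVP//B3LYP-D3(BJ)/def2-SVP in the gas phase.

Which of C5-C9 and N4-C3 has come further at that transition state? At the transition state, N4-C3 is less advanced than C5-C9. How far have the bond changes come there? Judged by how far the bond changes have come at the transition state, 34% on average (under 40% early, over 60% late), the transition state is early; the per cent of the stretch says where it lies on the way, which is another measure.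

Do C5-C9 and N4-C3 change together, or one after the other? Along the path C5-C9 changes before N4-C3. Where does each reach the midpoint of its change? C5-C9 has made half of its change by 40% of the stretch of the path in which the bonds change, and N4-C3 has made half of its change by 62% of that stretch. The path runs in one stage.

How long are C5-C9 and N4-C3 at the close of the stretch? 99% into the stretch of the path in which the bonds change, the electronic energy at B3LYP-D3(BJ)/def2-SVP in the gas phase stands at 20.5 kcal/mol below the complex of the two partners; C5-C9 is 1.55 Å long (bond order 0.97), N4-C3 is 1.64 Å long (0.86). The point at 99% of that stretch is not the path's end: its energy stands 11.0 kcal/mol above the minimum at the product end of the path. The calculation finds a reaction energy that comes to -31.5 kcal/mol between the minima at the two ends of the path, in electronic energy at B3LYP-D3(BJ)/def2-SVP in the gas phase.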